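`F[B-:3](F)([CH2:7][CH:4]=[CH2:5])[N+:9](C1CCC1)=[CH2:6]`

The ring to watch has six reacting atoms at the saddle point, a boat running through B3, C7, C4, C5, C6 and N9, and you can trace it in the reaction as drawn: `F[B-:3](F)([CH2:7][CH:4]=[CH2:5])[N+:9](C1CCC1)=[CH2:6]>>F[B:3](F)[N:9](C1CCC1)[CH2:6][CH2:5][CH:4]=[CH2:7]`. The step drawn here, read from left to right, is a transfer of the allyl group from boron to the imine carbon within the adduct of an allylborane with an imine, over a ring of six, giving an aminoborane.

What do you find on boron in the reactant? B3 carries the formal negative charge and bears two fluorines, the methylene carbon C7 of the allyl group, and N9. And on nitrogen? N9 carries the formal positive charge, bears the cyclobutyl group, and is double-bonded to the methylene carbon C6. Within the allyl group, C7 is joined to C4, and C4 is double-bonded to the terminal methylene carbon C5.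

Now, which bonds change? C5-C6 forms, joining the allyl end to the imine carbon. C7-B3 breaks. C4-C7 rises to a double bond, C5-C4 drops to a single bond, and N9-C6 drops to a single bond.

What is new in the product? You now have a neutral molecule: B3 bears the two fluorines and N9 and has no formal charge, N9 bears B3, the cyclobutyl group and C6 and has no formal charge, and C7 is a terminal methylene carbon of a chain attached to nitrogen through C6.

In this class one molecule passes through the saddle point; its barriers here are measured from the reactant at its lowest located minimum, at B3LYP-D3(BJ)/def2-SVP, on that level's own geometries and harmonic frequencies, the gas ideal at 1 atm, 298.15 K. To the electronic barrier are added the changes in zero-point energy and thermal enthalpy and the entropy term, which is minus the temperature times the change in entropy. A correction of +1.5 kcal/mol leads from this step's barrier of 13.7 kcal/mol in electronic energy to 15.2 kcal/mol in free energy. Counted over 192 of the class's steps, the correction has a median of +1.6 kcal/mol; the middle four fifths reach from +1.0 kcal/mol to +2.4 kcal/mol; the step told here lies inside that range. The rule to carry over: electronic barrier plus 1.6 kcal/mol gives the barrier in free energy, within 0.8 kcal/mol for at least four in five counted steps. Applied here the rule yields 15.3 kcal/mol, the calculation 15.2 kcal/mol; that leaves 0.1 kcal/mol, which is inside the margin.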